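What sits on the atoms that react? The reaction as drawn is `C1CO[B:7]([CH2:6][CH:4]=[CH2:3])O1.CC[CH:9]=[O:5]>>CC[C@H:9]([CH2:3][CH:4]=[CH2:6])[O:5][B:7]1OCCO1`. In the boron compound, B7 carries two ring oxygens and an allyl chain: C6 is the methylene group bonded to B7, C4 is the methine carbon, and C3 is the methylene end of the double bond. Beyond the links of the chain, C3, C4 and C6 bear hydrogens alone. The two oxygens on B7 belong to a five-membered ring closed by two methylene carbons. In the other molecule, C9 is doubly bonded to O5 and bears one hydrogen and an ethyl group.

As drawn, from left to right, this step is an allylboration of an aldehyde.

Which bonds change? Two bonds form and one breaks. C3-C9 is the new carbon-carbon bond, and B7-O5 is the new bond from boron to the carbonyl oxygen. C6-B7 breaks. Three further bonds change in order as drawn: C4-C6 rises to a double bond, C3-C4 drops to a single bond, and O5-C9 drops to a single bond.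

What becomes of the allyl chain? It starts out bonded to boron through C6 and ends up bonded to C9 through C3. The double bond has moved along the chain, and C6 is now the methylene end of the alkene.

What becomes of boron and C9? B7 keeps its five-membered ring and its two ring oxygens, and O5 is now its third oxygen, in the place of C6. C9 now carries four different groups: hydrogen, ethyl, O5 and the chain through C3. The product is drawn with a defined configuration at C9.

What shape do the reacting atoms take? At the saddle point, C3, C4, C6, B7, O5 and C9 form a ring of six atoms, in the shape of a boat. All six bonds that change lie in this ring.

How far have C3-C9, B7-O5 and C6-B7 come at that point?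

Counted from the complex of the two partners, the energies are electronic, at B3LYP-D3(BJ)/def2-SVP in the gas phase; how far a bond has come is measured by the share made of its change in Wiberg bond order from end to end of the path. The step has a barrier of 14.4 kcal/mol and a reaction energy of -33.3 kcal/mol. The saddle point has C3-C9 at 2.23 Å (bond order 0.34), B7-O5 at 1.51 Å (bond order 0.75) and C6-B7 at 1.78 Å (bond order 0.64).

There the three forming and breaking bonds have come 44% of their way on the mean; in its class, 67 steps computed alike, the median is 38% and eight of ten lie between 29% and 45%: this step lies at the upper edge of that span. Cut in two at their median reaction energy, -36.4 kcal/mol, these steps part so: the more downhill half has its saddle points at a median of 34%, the other half at 43%: in this class the bonds have come less far at the saddle points of the more downhill steps; this step is of the less downhill half. Three classes, computed alike and ordered by their median reaction energies, each with that median and, behind it, the median of how far the bonds have come at its saddle points: this step's class, 67 steps: -36.4 kcal/mol, 38%; a 1,3-dipolar cycloaddition of a sulfine (a thiocarbonyl oxide) to an alkene, 299 steps: -30.6 kcal/mol, 37%; a loss of carbon dioxide from a 1,3,4-oxathiazol-2-one to a nitrile sulfide, 44 steps: +8.6 kcal/mol, 62%. At the more reliable ωB97M-V/def2-TZVP the median reaction energy for the 1,3-dipolar cycloaddition of a sulfine to an alkene would be about -27 kcal/mol in place of -30.6 kcal/mol. At ωB97M-V/def2-TZVP the median reaction energy for the loss of carbon dioxide from a 1,3,4-oxathiazol-2-one to a nitrile sulfide would be about +18 kcal/mol in place of +8.6 kcal/mol.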